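The bonds to make in `CC(C)/[CH:1]=[S+:3]/[O-:9].C[C:7](c1ccoc1)=[CH2:4]>>CC(C)[C@@H:1]1[S:3][O:9][C@@:7](C)(c2ccoc2)[CH2:4]1` are C1-C4 and O9-C7: two new bonds, one from carbon to carbon and one from oxygen to carbon. In exchange, C1-S3 drops to a single bond and C4-C7 drops to a single bond.

Look at the sulfur partner. C1 carries one hydrogen and an isopropyl group and is double-bonded to S3, and S3 carries O9. As drawn, S3 bears the formal plus charge and O9 the formal minus charge, so C1, S3 and O9 make up the working end of this molecule. The isopropyl group takes no part in the bond changes.

Now the alkene. C4 is a bare methylene end with two hydrogens. C7 is the other alkene carbon, and it carries a methyl group and a furan ring. The furan ring comes through unchanged, with its own oxygen and its own double bonds as drawn, and it ends up as a substituent on the new ring.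

Which end goes to which? The drawn product answers that: C1 joins C4, the methylene end, and O9 joins C7, the carbon with the two substituents. S3 stays bonded to both C1 and O9. The result is a saturated ring of five atoms, running C1, S3, O9, C7, C4, with sulfur and oxygen next to each other. The formal charges are gone from the product: S3 and O9 are neutral as drawn. C1 and C7 are both stereocentres in the product, C1 with its hydrogen and isopropyl group, C7 with its methyl group and furan ring. Nothing is lost as a by-product: all atoms of both partners end up in the one product.

In the calculation C1-C4 and O9-C7 form in the same step. Its saddle point is endo, and at the saddle point the reacting atoms form a ring of five atoms. Endo and exo go by the alkene's methyl group here, and not by its aryl group. How high does it stand?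

Energies are electronic, at B3LYP-D3(BJ)/def2-SVP; the barrier is counted from the complex of the two partners; each number in a solvent rests on single points at the gas-phase geometries and is set against the gas phase; 0.5 kcal/mol or less counts as about the same. For this step the calculation gives a barrier of 17.2 kcal/mol in the gas phase. In the conductor-like model acetonitrile lowers the barrier by 1.9 kcal/mol and toluene lowers it by 1.0 kcal/mol. In SMD acetonitrile lowers the barrier by 2.0 kcal/mol and toluene lowers it by 0.9 kcal/mol. The conductor-like model and SMD lie within 0.5 kcal/mol of each other in the barrier, for each solvent. By charge is meant the IAO charge. The labelled atoms are C1, S3 and O9 of the sulfur partner and C4 and C7 of the alkene, as drawn; C1-C4 and O9-C7 form between them, and C1-S3 and C4-C7 each drop to a single bond. The labelled atoms bear 0.31 e less charge, whatever its sign, at the transition state than at the reactant end of the path. In every 100 steps computed alike whose labelled atoms bear over 0.10 e less charge, signs aside, at the transition state, acetonitrile in the conductor-like model lowers the barrier in 31, raises it in 34 and leaves it about the same in 35: this step belongs to the 31 with the lower barrier; in SMD acetonitrile lowers this step's barrier. On the same geometries the more reliable ωB97M-V/def2-TZVP gives this step a gas-phase barrier of 24.2 kcal/mol.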